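In `N(c1nc(OC[CH:6]=[CH2:9])[c:8]c(n1)O)c1ccc(C#N)cc1>>N(c1ccc(C#N)cc1)c1nc2OC[C@H:6]([CH2:9])[c:8]2c(O)n1`, the one bond that has to be made is C6-C8, and no bond is drawn as breaking. C9-C6, the double bond of the allyl group, becomes single. The drawing shows a five-membered ring closure by an aryl radical onto an allyl group. C8 is a ring carbon that bears neither hydrogen nor substituent in the reactant; its two ring neighbours are the carbon with the hydroxyl group and the carbon with the oxygen of the allyl group. C6 is bonded to the methylene on that oxygen, and C9 is the terminal methylene. The new ring holds C8, C6, that methylene, the oxygen and the ring carbon bearing it, and C9 lies outside this ring as a methylene group on C6. How far apart are C6 and C8 in the transition state, and how long is C9-C6 there? The computed structure shows C6-C8 of length 2.33 Å at the saddle, beside C9-C6 at 1.34 Å at the saddle point. The reactant shows C9-C6 at 1.32 Å in the path's first minimum, against a C9-C6 distance of 1.48 Å at the product end of the path. The closed ring has C6-C8 at 1.51 Å at the product end of the path. What is the barrier, and where does the step finish in energy? OrbMol v2 (a neural network potential) provided coordinates and energies. Here, numbers mean gas-phase electronic energy, measured from the minimum on the reactant side. The calculation assigns this closure a barrier of 1.8 kcal/mol. The step comes with a -36.1 kcal/mol reaction energy from one end of the path to the other. The path was traced from a single starting conformer. The potential was built to copy ωB97M-V/def2-TZVPD.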